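The bonds to make and the bonds to break, by atom label, start from this drawing: `[CH:5]#[N+:8][O-:3].N#CC[N:4]=[CH2:2]>>N#CC[N:4]1[CH:5]=[N:8][O:3][CH2:2]1`. The step drawn here, read from left to right, is a 1,3-dipolar cycloaddition of a nitrile oxide to an imine. The molecule on the left is a bare nitrile oxide: a chain of C5, N8 and O3, whose one substituent is a hydrogen on C5. C5 is joined to N8 by a triple bond, N8 carries the formal plus charge and O3 carries the formal minus charge. The molecule on the right is an imine. Its N4 is double-bonded to C2, a methylene end with two hydrogens and no other substituent. N4 also carries the cyanomethyl group, a methylene linked to a cyano group, and that group stands outside the reacting atoms and is drawn unchanged on both sides.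

Two bonds have to be made. C5-N4 forms, joining the hydrogen-bearing carbon of the nitrile oxide to the imine nitrogen. O3-C2 forms, joining the oxygen of the nitrile oxide to the methylene end of the imine. No bond breaks outright. N4-C2 drops to a single bond, and C5-N8, a triple bond on the left, is drawn as a double bond on the right. The product holds a new five-membered ring of N4, C5, N8, O3 and C2, and the formal charges are gone from the drawing. In that ring C5 bears its hydrogen and N4 bears the cyanomethyl group.

Electronic energies in the gas phase, barriers from the separated molecules; both levels on geometries from B3LYP-D3(BJ)/def2-SVP. At M06-2X/def2-TZVP this step's barrier is 14.2 kcal/mol, at ωB97M-V/def2-TZVP 12.2 kcal/mol: a move by -2.0 kcal/mol. The class's own record, 50 steps computed alike: a median move of -2.6 kcal/mol, eight of ten from -3.4 kcal/mol to -1.6 kcal/mol: this step lies inside that span. Add the class's median to a barrier at M06-2X/def2-TZVP: in eight of ten or more of these steps the sum lay within 1.0 kcal/mol of the barrier at ωB97M-V/def2-TZVP; on a next step of the class allow for as much. For this step too the sum came within the allowance: 11.6 kcal/mol, 0.6 kcal/mol from its barrier at ωB97M-V/def2-TZVP; without the median added the miss is 2.0 kcal/mol; this step is itself among the 50 steps counted.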